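`COC(=O)C[C:8]#[N+:3][S-:4].C[C:9]#[C:7]C(F)(F)F>>COC(=O)C[c:8]1[n:3][s:4][c:9](C)[c:7]1C(F)(F)F`

`CCC[C:8]#[N+:3][S-:4].C[C:9]#[C:7]C(F)(F)F>>CCC[c:8]1[n:3][s:4][c:9](C)[c:7]1C(F)(F)F`

Taken from left to right as drawn, each of the two reactions is a 1,3-dipolar cycloaddition of a nitrile sulfide to an alkyne.

The alkyne is common to both reactions: C7 and C9 are joined by a triple bond, with a methyl group on C9 and a trifluoromethyl group on C7. Also common is the core of the nitrile sulfide on the left-hand side, a chain of C8, N3 and S4, where C8-N3 is a triple bond, N3 has a formal positive charge and S4 a formal negative charge. Each right-hand side is a single molecule with a five-membered ring. Its ring atoms run C8, N3, S4, C9, C7, and C7 closes the ring onto C8. Two bonds are present on the right-hand side that the left-hand side lacks: C8-C7 and S4-C9. The triple bonds of the left-hand side are gone: the atom pairs C8-N3 and C7-C9 stand as ring bonds on the right-hand side. The formal charges on N3 and S4 are gone as well. The one group changed is the group on C8, a (methoxycarbonyl)methyl group in the (methoxycarbonyl)methyl member and a propyl group in the propyl member. On both sides of each reaction it sits directly on C8, an atom whose bonds change, and on the right-hand side C8 is the ring atom between N3 and C7. In each member a methylene carbon is bonded to C8; it carries a methyl ester unit in the (methoxycarbonyl)methyl member and an ethyl chain in the propyl member.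

Lower means further towards the negative; at 1.0 kcal/mol or less apart, two reaction energies are too close to call; the four reaction energies are computed at B3LYP-D3(BJ)/def2-SVP for the gas phase; the structures of reactants and products were optimised once, at B3LYP-D3(BJ)/def2-SVP, and their harmonic frequencies come from that level too; both reaction energies are defined alike: the difference between the separate, relaxed molecules of the two sides, with the left-hand side subtracted; zero-point correction means adding, for each molecule, the energy that its harmonic vibrations keep at absolute zero.

In electronic energy the reaction energy of the (methoxycarbonyl)methyl member is -86.3 kcal/mol and that of the propyl member -82.6 kcal/mol; the (methoxycarbonyl)methyl member's reaction energy is the lower of the two, by 3.7 kcal/mol.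

The reaction energies in the zero-point-corrected energy are -82.3 kcal/mol (the (methoxycarbonyl)methyl member) and -78.6 kcal/mol (the propyl member); the (methoxycarbonyl)methyl member's reaction energy is the lower of the two, by 3.7 kcal/mol.

Subtracting the (methoxycarbonyl)methyl member's reaction energy from the propyl member's gives the energy of a formal exchange: the propyl member's reaction forwards, the (methoxycarbonyl)methyl member's backwards.

As the kind of energy changes, the (methoxycarbonyl)methyl member's reaction energy shifts by +4.0 kcal/mol, the propyl member's by +4.0 kcal/mol; the difference is +3.7 kcal/mol both times: unchanged to the tenth.

From 325 reactions of this class 434 pairs were formed and counted: signs aside, the median is 4.1 kcal/mol for a reaction energy's shift and 0.1 kcal/mol for a difference's change, and 0.3 kcal/mol bounds the change in eight pairs out of ten; a lower member can be named in electronic energy in 229 pairs: in the zero-point-corrected energy the same member is lower in 218, the other in none, and the call is too close in 11; this pair was itself counted for the class.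

For one more pair from the class, the difference in electronic energy is kept as the estimate in the zero-point-corrected energy, with 0.3 kcal/mol either way covering eight cases out of ten; the lower member stays the lower in 218 of 229 pairs that can be ranked; for a single reaction energy the median shift is 4.1 kcal/mol: at least twice a difference's 0.1 kcal/mol; whether the harmonic treatment is right in itself, these counts do not say.

The rule holds exactly here: the difference is the same to the tenth at both settings; the (methoxycarbonyl)methyl member stays the lower member, in electronic energy and in the zero-point-corrected energy.

How often such an estimate holds was counted on some computed cases of the class; for further cases it may hold less often.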